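In the reaction `C[C:7](=[O:2])[C:6](c1ccco1)=[C:1]=[O:9].C[C:5](C(F)(F)F)=[O:8]>>C[C:7]1=[C:6](c2ccco2)[C:1](=[O:9])[O:8][C@:5](C)(C(F)(F)F)[O:2]1`, C6 of the ketene carries a furan ring, bound through the ring carbon next to the ring oxygen, and an acetyl group, whose carbonyl carbon is C7 and whose oxygen is O2. The step drawn here, read from left to right, is a [4+2] cycloaddition of an alpha-oxoketene with a carbonyl compound to a 1,3-dioxin-4-one. The ketene unit is the chain C6, C1, O9: C1 is double-bonded to C6 on one side and to O9 on the other, and it bears no further group. C7 carries a methyl group besides O2 and C6, and the atoms O2, C7, C6 and C1 make up a four-atom chain with an oxygen at one end and the ketene carbon at the other. The second molecule is the ketone `C[C:5](=[O:8])C(F)(F)F`. Its carbonyl carbon C5 bears a methyl group and a trifluoromethyl group, and its carbonyl oxygen is O8. Two bonds form between the molecules: O2-C5 joins the acetyl oxygen to the ketone carbon, and C1-O8 joins the ketene carbon to the ketone oxygen. In the same step, C5-O8, O2-C7 and C6-C1 each drop to a single bond, and C7-C6 rises to a double bond. New in the product `C[C:7]1=[C:6](c2ccco2)[C:1](=[O:9])[O:8][C@:5](C)(C(F)(F)F)[O:2]1` is a six-membered ring of O2, C7, C6, C1, O8 and C5. C5 now bears two ring oxygens, the methyl group and the trifluoromethyl group, and it is drawn as a stereocentre of one configuration. O9 stands outside the ring as the carbonyl oxygen on C1.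

Gas phase, electronic energies, barriers from the complex of the two partners; the geometries come from B3LYP-D3(BJ)/def2-SVP. At B3LYP-D3(BJ)/def2-SVP the saddle point lies 0.1 kcal/mol below the separated molecules and above the complex to which they first bind, 9.4 kcal/mol below them: the barriers here count from that complex. The depth of the complex is no sharp number here: in a double-zeta basis close partners borrow each other's basis functions, and that lowers both the complex and the transition state by a few kcal/mol against the separated molecules. 9.3 kcal/mol at B3LYP-D3(BJ)/def2-SVP, 11.0 kcal/mol at B3LYP-D3(BJ)/def2-TZVP: this step's barrier moves by +1.7 kcal/mol between the two. Its class, 248 steps computed alike, has a median of +1.7 kcal/mol for that change, with eight of ten from +0.8 kcal/mol to +2.4 kcal/mol: this step lies inside that span. What to allow for on a next step of this class computed alike: 0.9 kcal/mol around the barrier at B3LYP-D3(BJ)/def2-SVP with the class's median added, as in eight of ten or more of these steps. On this step itself 9.3 kcal/mol with the median added gives 11.0 kcal/mol, 0.0 kcal/mol from the 11.0 kcal/mol at B3LYP-D3(BJ)/def2-TZVP: within that allowance; with nothing added the two barriers lie 1.7 kcal/mol apart; this step is itself among the 248 steps counted.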